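The reaction is drawn as `c1c(-c2oc([CH2:6]Sc3nc4c(cccc4)[nH]3)nn2)ccc(N)c1.O=C1c2ccccc2C(=O)[N:2]1[O:7]>>n1c(oc([CH:6]Sc2nc3c(cccc3)[nH]2)n1)-c1ccc(cc1)N.c1cc2C([N:2]([OH:7])C(=O)c2cc1)=O`. At its centre stands C6, a methylene carbon that carries H6 and a second hydrogen and is bonded to a sulfur atom and to a carbon of an oxadiazole ring. The oxadiazole is a five-membered ring of two carbons, two nitrogens and one oxygen, and its other ring carbon bears an aminophenyl group. The sulfur atom links C6 to a benzimidazole ring. In the phthalimide oxyl, O7 is the oxyl oxygen, bonded only to N2, and N2 is flanked by the two carbonyl groups of a five-membered imide ring fused to a benzene ring.

In kind, the step is a hydrogen atom transfer to the phthalimide N-oxyl radical.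

C6-H6 breaks and H6-O7 forms. In the products C6 bears one hydrogen and is a radical carbon between the sulfur atom and the oxadiazole ring, and O7 carries the former H6. Several questions remain open from the drawing alone. How long are C6-H6 and H6-O7 in the transition structure? What becomes of the distance between N2 and O7, drawn as a single bond on both sides? How high does the barrier lie, and where does the step come to rest in energy?

The optimised structures show C6-H6 measuring 1.09 Å in the path's first minimum and 1.26 Å for H6-O7 and 1.29 Å for C6-H6 at the transition state. The product side has H6-O7 of length 0.97 Å at the end of the path. For the bond between the oxyl oxygen and its nitrogen, the three structures give N2-O7 measuring 1.25 Å at the reactant end, N2-O7 measuring 1.32 Å at the transition state and N2-O7 measuring 1.37 Å at the path's end.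

As for the energies, gas-phase electronic energy is meant, measured from the complex of both partners. Both energies and geometries stem from a neural network potential named OrbMol v2. The potential mimics ωB97M-V/def2-TZVPD. A small network taught on like steps at the potential's target DFT level adjusted the electronic energies and left the geometries unchanged. Moving H6 from C6 to O7 comes with a barrier of 23.2 kcal/mol. For the step as a whole, the calculation gives an energy change of 5.2 kcal/mol between the minima at either end, the products lying together as one complex. The start is one located arrangement of the partners, in one conformer, which need not be the lowest. Zero-point energy is missing from the electronic energies, and a hydrogen moves in this step.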